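Student: What happens, bond by bond, when this amine borane meets this carbonyl group, and how high is the climb?

Tutor: Good question, and we can take it slowly. Let us stand at the reactant end of the path and read the drawing: `[BH3-:8][NH3+:1].C1CC([C:4](C2CC2)=[O:3])C1>>[BH2:8][NH2:1].C1CC([C@@H:4](C2CC2)[OH:3])C1`. Two molecules stand on the left of the arrow. In `[BH3-:8][NH3+:1]`, B8 and N1 are joined to each other. B8 carries three hydrogens, H8 among them, and N1 carries three, H1 among them. The drawing gives B8 a negative formal charge and N1 a positive one. In `C1CC([C:4](C2CC2)=[O:3])C1`, C4 holds a double bond to O3. That molecule also has a ring of three carbons and a ring of four carbons. On the right of the arrow stand `BN` and `O[C@@H](C1CCC1)C1CC1`.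

The step drawn here, read from left to right, is a transfer of two hydrogens from an amine borane to a carbonyl group.

Now read the labels across the arrow. H1 sits on nitrogen and H8 sits on boron, so the two hydrogens start on neighbouring atoms. O3 and C4 are neighbours as well, joined by their double bond. Each hydrogen has to cross from one pair of atoms to the other: H1 from N1 to O3, and H8 from B8 to C4. Two bonds form, H1-O3 and H8-C4, and two break, H1-N1 and B8-H8. C4-O3 drops to a single bond.

A word on conventions, and then we walk the path. For everything that comes, the level is B3LYP-D3(BJ)/def2-SVP in the gas phase and the energies are given in electronic energy, unless something else is named; a barrier is counted from the complex of the two partners. And by bond order is meant the Wiberg bond order in the IAO basis.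

Look at the four bonds around H1 and H8. 26% into the stretch of the path in which the bonds change, the electronic energy at B3LYP-D3(BJ)/def2-SVP in the gas phase stands at 11.1 kcal/mol above the complex of the two partners; H1-O3 is 1.51 Å long (bond order 0.17), H8-C4 is 1.69 Å long (0.17), H1-N1 is 1.06 Å long (0.73), B8-H8 is 1.25 Å long (0.77).

Where does the transition state lie? The transition state lies at 40% of the stretch of the path in which the bonds change. Judged by how far the bond changes have come, the transition state is early.

How high does that saddle point stand? The climb comes out as a 14.1 kcal/mol barrier in electronic energy above the complex of the two partners at B3LYP-D3(BJ)/def2-SVP in the gas phase. Beside it stands a 17.9 kcal/mol barrier in electronic energy above the complex of the two partners at ωB97M-V/def2-TZVP//B3LYP-D3(BJ)/def2-SVP in the gas phase.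

Do H1-O3 and H1-N1 change one after the other, or in concert? Along the path H1-O3 and H1-N1 change together.

And how do those two bonds compare at the transition state? H1-O3 and H1-N1 are about equally far along at the transition state.

What of the pair around H8, B8-H8 and H8-C4: which has come further at the transition state? At the transition state, B8-H8 and H8-C4 are about equally far along.

Along the path the bonds change in one stage.

Return now to the same four bonds around H1 and H8. 95% into the stretch of the path in which the bonds change, the electronic energy at B3LYP-D3(BJ)/def2-SVP in the gas phase stands at 3.6 kcal/mol below the complex of the two partners; H1-O3 is 0.97 Å long (bond order 0.80), H8-C4 is 1.11 Å long (0.85), H1-N1 is 1.93 Å long (0.08), B8-H8 is 1.86 Å long (0.08). The point at 95% of that stretch is not the path's end: its energy stands 3.7 kcal/mol above the minimum at the product end of the path. The calculation gives a reaction energy of -7.3 kcal/mol in electronic energy between the minima at the two ends of the path at B3LYP-D3(BJ)/def2-SVP in the gas phase.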